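`C[C:5](C)=[CH:1][CH2:7][O:8][S@@:6](=O)c1ccc(F)cc1`

The ring in which the bonds change has five atoms, C5, C1, C7, O8 and S6, and the step that contains it is `C[C:5](C)=[CH:1][CH2:7][O:8][S@@:6](=O)c1ccc(F)cc1>>C[C:5](C)([CH:1]=[CH2:7])[S:6](=O)(c1ccc(F)cc1)=[O:8]`. On the left, S6 is bonded to O8, O8 to C7, C7 to C1, and C1 is double-bonded to C5, which carries two methyl groups. S6 also bears a doubly bonded oxygen and a fluorophenyl ring, and it is drawn as a stereocentre. On the right, S6 bears two doubly bonded oxygens, and C5 has become a quaternary carbon with its two methyl groups, the sulfur and a vinyl group that ends in C7. Reading the two sides against each other, C5-S6 forms and C7-O8 breaks. C1-C7 rises to a double bond, C5-C1 drops to a single bond, and O8-S6 rises to a double bond.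

The step drawn here, read from left to right, is a [2,3] rearrangement of an allyl sulfinate to an allyl sulfone.

How high does the saddle point stand above the sulfinate? How does that height respond when the same geometries are given other levels of theory? And where does the path end, measured from its start?

What follows is electronic energy at ωB97M-V/def2-TZVP on geometries from B3LYP-D3(BJ)/def2-SVP in the gas phase, with each barrier counted from the reactant at its lowest located minimum, wherever nothing else is named. For this rearrangement, the calculation arrives at a 33.2 kcal/mol barrier above the reactant at its lowest located minimum, in electronic energy at ωB97M-V/def2-TZVP//B3LYP-D3(BJ)/def2-SVP in the gas phase.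

With the saddle point and the minima on both sides kept as optimised at B3LYP-D3(BJ)/def2-SVP, the barrier in electronic energy above the reactant at its lowest located minimum in the gas phase comes to 31.0 kcal/mol at B3LYP-D3(BJ)/def2-SVP, 28.2 kcal/mol at PBE0-D3(BJ)/def2-TZVP, 37.8 kcal/mol at ωB97X-D/def2-SVP and 33.2 kcal/mol at ωB97M-V/def2-TZVP.

The geometries come from the first of these levels, which makes its number the natural starting point for comparison. Taken from there, going from B3LYP-D3(BJ)/def2-SVP to PBE0-D3(BJ)/def2-TZVP//B3LYP-D3(BJ)/def2-SVP, in electronic energy in the gas phase, lowers the barrier, counted from the reactant at its lowest located minimum, by 2.8 kcal/mol. In the other direction, going from B3LYP-D3(BJ)/def2-SVP to ωB97X-D/def2-SVP//B3LYP-D3(BJ)/def2-SVP, in electronic energy in the gas phase, raises the barrier, counted from the reactant at its lowest located minimum, by 6.8 kcal/mol.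

What remains is the sulfone at the far end of the path. The step has a 2.5 kcal/mol reaction energy between the minima at the two ends of the path, in electronic energy at B3LYP-D3(BJ)/def2-SVP in the gas phase. It also has a -10.5 kcal/mol reaction energy between the minima at the two ends of the path, in electronic energy at ωB97M-V/def2-TZVP//B3LYP-D3(BJ)/def2-SVP in the gas phase.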